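`[H]/N=[CH:2]\[C:7](C)=[C:3](\O)[O:1]C`

Three bonds have to change hands here: C2-O1 forms, while C7-C2 breaks and C3-O1 breaks. The reactant `[H]/N=[CH:2]\[C:7](C)=[C:3](\O)[O:1]C` holds an imine carbon, C2, bonded to C7, and C7 is double-bonded to C3, which bears a hydroxyl group and the methoxy oxygen O1. In the products the methoxy group sits on C2, giving `[H]/N=C\OC`, and the C7 and C3 pair is left as the alkyne `CC#CO`. The labelled scheme is `[H]/N=[CH:2]\[C:7](C)=[C:3](\O)[O:1]C>>[H]/N=[CH:2]\[O:1]C.C[C:7]#[C:3]O`. The four reacting atoms form a ring of four atoms at the transition state.

The one change is on C2. In the hydrogen member C2 carries a hydrogen; in the methyl member, `[H]/N=[C:2](C)\[C:7](C)=[C:3](\O)[O:1]C`, it carries a methyl group. This carbon is itself a reacting atom: it takes on the bond to O1 and gives up the bond to C7. What does the extra methyl group do to the barrier? What does it do to the two bonds at C2, and to the charge on that carbon?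

Before any energy, the convention: unless something else is named, an energy here is an electronic energy at B3LYP-D3/TZVP in the gas phase, and a barrier is counted from the reactant as the data set optimised it on its own. The energies are the RGD1 data set's own, at B3LYP-D3/TZVP; the set assigned each saddle point to its reaction with a trained classifier and reports no path followed from any of them at a DFT level; bond orders and charges are ours, at B3LYP-D3(BJ)/def2-SVP on the data set's geometries. For the barrier, the calculation finds that going from the hydrogen member to the methyl member lowers the barrier in electronic energy at B3LYP-D3/TZVP in the gas phase (above the reactant as the data set optimised it on its own) by 3.3 kcal/mol, from 93.8 kcal/mol to 90.5 kcal/mol.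

Now the two saddle points, side by side. For what follows, bond orders are Wiberg bond orders in the IAO basis and charges are IAO charges, at B3LYP-D3(BJ)/def2-SVP on the data set's geometries. The breaking bond at the substituted carbon is the one to ask about: C7-C2 at the transition state of the methyl member, 1.76 Å, is longer than that bond at the transition state of the hydrogen member, 1.70 Å. The full set of distances for the hydrogen member is C2-O1 at 1.61 Å and C7-C2 at 1.70 Å and C3-O1 at 2.06 Å at the transition state of the hydrogen member. The methyl member has C2-O1 at 1.63 Å and C7-C2 at 1.76 Å and C3-O1 at 2.06 Å at the transition state of the methyl member.

Which of the changing bonds is further along within each saddle point? In the hydrogen case, C3-O1 is further along than C2-O1 at the transition state of the hydrogen member, and at the transition state of the hydrogen member, C7-C2 is less advanced than C2-O1. In the methyl case, at the transition state of the methyl member, C3-O1 is further along than C2-O1, and C2-O1 is further along than C7-C2 at the transition state of the methyl member. On the position of the saddle point between the two sides, the transition state is central in both members.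

What charge sits on the carbon that carries the varied group? The computed charges show that the charge on C2 at the transition state of the methyl member, 0.33 e, is more positive than that at the transition state of the hydrogen member, 0.19 e. For the other quantities, the two members are about the same in the C2-O1 distance, the C3-O1 distance, the charge on C7, the charge on C3 and the charge on O1, all at the transition state.

Finally the energy of the product side: the reaction energy in electronic energy at B3LYP-D3/TZVP in the gas phase (between the molecules of the two sides, each as the data set optimised it on its own) for the methyl member, 38.7 kcal/mol, is lower than that for the hydrogen member, 43.5 kcal/mol.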